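The reactant `C[Si:2](C)(C)[CH2:7][C:1](c1cccc(Cl)c1)=[O:3]` is a ketone: the carbonyl carbon C1 is double-bonded to O3 and carries a meta-chlorophenyl ring, and its other neighbour, the methylene carbon C7, bears a trimethylsilyl group through Si2. The product is `C[Si:2](C)(C)[O:3][C:1](c1cccc(Cl)c1)=[CH2:7]`, a silyl enol ether. As drawn, from left to right, this step is a 1,3-shift of a silyl group from carbon to oxygen. In the reactant, Si2, C7, C1 and O3 form an open chain in that order, with no bond between its two ends. O3 is bonded to C1 alone, and Si2 holds three methyl groups and C7. On the product side, the new bond is Si2-O3, and O3 links Si2 to C1. The bond that is gone is Si2-C7: Si2 passes from C7 to O3. C1-O3 drops to a single bond. C7-C1 rises to a double bond. In the product, C7 is a terminal methylene end, bonded to two hydrogens and to C1. C1 is an alkene carbon that bears O3 and the chlorophenyl ring.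
One set of geometries, optimised at B3LYP-D3(BJ)/def2-SVP, serves both levels; each reaction energy is taken between the reactant and the product, each at its lowest located minimum; the energies are electronic, in the gas phase. This step's reaction energy is -12.1 kcal/mol at M06-2X/def2-TZVP and -9.2 kcal/mol at ωB97M-V/def2-TZVP; the shift is +2.9 kcal/mol. In this class, with 203 steps counted, the shift has its median at +2.9 kcal/mol; +2.5 kcal/mol to +3.4 kcal/mol holds eight of ten; this step, one of those counted, lies inside that span. Given a further step of the class, the reaction energy at ωB97M-V/def2-TZVP is estimated as the one at M06-2X/def2-TZVP plus 2.9 kcal/mol; the margin is 0.5 kcal/mol, that span's farthest reach from its median; what the margin covers is the shift's spread among the counted steps, not the error of either level. Worked on this step, -12.1 kcal/mol plus 2.9 kcal/mol makes -9.2 kcal/mol: the value at ωB97M-V/def2-TZVP, to the tenth.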